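`[CH2:8]=[O+:5][O-:1].C[C:3]1=[CH:7]CCCC1=O`

On seeing the structures, the forecaster thought of a three-atom unit adding across a carbon-carbon double bond in a single event. The forecaster reasoned that two sigma bonds would form while nothing in the framework had to break, so the step should release a great deal of energy and the barrier should stay small. It reasoned further that the three-atom partner should be very reactive, so that even a deactivated alkene would cost it only a small climb. On the geometry, the forecaster argued that the ketone should draw density away from C7, and that O1 would therefore reach for C7 readily. The forecaster expected the contact at C3 to be held back, since C3 carries the methyl group and would become a quaternary centre. The forecaster concluded that C8-C3 should be the long contact and that O1-C7 should be the tighter one. Finally the forecaster inferred that a small barrier paired with a large release of energy should give an early transition state, with both contacts expected to be still long.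

What has to be known before any of this can be weighed? To begin with, who is who: partner A is `[CH2:8]=[O+:5][O-:1]`, which bears O1, O5 and C8, and partner B is `C[C:3]1=[CH:7]CCCC1=O`, which bears C3 and C7. The whole change, with its labels, is `[CH2:8]=[O+:5][O-:1].C[C:3]1=[CH:7]CCCC1=O>>C[C@@:3]12C(=O)CCC[C@@H:7]1[O:1][O:5][CH2:8]2`. As drawn, C8-C3 forms and O1-C7 forms, and the product `C[C@]12COO[C@H]1CCCC2=O` carries a new five-membered ring with two adjacent oxygen atoms, fused to the six-membered ring of the ketone. The saddle point located for this approach is the endo one, and it shows a single imaginary frequency of 231i cm-1.

How long is the carbon-carbon contact at that point? The optimised structure has a C8-C3 distance of 2.44 Å at the transition state, against a C8-C3 distance of 1.56 Å at the product end of the path. On this contact, the blind forecast of 2.40 Å for C8-C3 at the transition state came out 0.04 Å too short, which counts as a hit.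

And the contact to oxygen? Here the geometry shows an O1-C7 distance of 2.33 Å, to be set beside an O1-C7 distance of 1.43 Å at the product end of the path. The blind forecast of 2.05 Å for O1-C7 at the transition state came out 0.28 Å too short.

A distance alone does not tell how much bonding is present, and that calls for a definition: by bond order is meant the Wiberg bond order in the IAO basis, by charge the IAO charge, at B3LYP-D3(BJ)/def2-SVP. With that agreed, the saddle point carries a bond order of 0.20 for C8-C3 at the transition state and a bond order of 0.22 for O1-C7. The bonds that are being given up can be asked the same question; the analysis assigns a bond order of 1.43 for C8-O5 and a bond order of 1.55 for C3-C7. Set against the product values, on average the two forming bonds stand at 19% of their change in bond order. As to where the saddle point lies, the blind forecast that the transition state would be early holds: the saddle point is early.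

How much charge passes between the two molecules on the way there? In the calculation, partner A has taken up 0.04 e of charge at the transition state.

Only now does the height of the saddle point come into question, and an energy means nothing until its convention is fixed: what follows is electronic energy at ωB97M-V/def2-TZVP on geometries from B3LYP-D3(BJ)/def2-SVP in the gas phase wherever nothing else is named, with each barrier counted from the separated molecules. What does it cost each molecule to take up its shape at the saddle point, and what do they get back from each other? At the level of the geometry, the 4.1 kcal/mol of electronic energy to distort partner A, the 3.4 kcal/mol of electronic energy to distort partner B and the electronic interaction energy of -15.2 kcal/mol between them add up to the barrier of -7.7 kcal/mol in electronic energy above the separated molecules at B3LYP-D3(BJ)/def2-SVP in the gas phase. How much energy is set free once both bonds are closed? The computed answer is a reaction energy of -66.4 kcal/mol in electronic energy between the separate, relaxed molecules of the two sides at ωB97M-V/def2-TZVP//B3LYP-D3(BJ)/def2-SVP in the gas phase. What remains is the barrier itself at the level that was asked about. The saddle point comes out with a barrier of -4.4 kcal/mol in electronic energy above the separated molecules at ωB97M-V/def2-TZVP//B3LYP-D3(BJ)/def2-SVP in the gas phase. Regarding that height, the blind forecast of 7.0 kcal/mol for the barrier in electronic energy above the separated molecules at ωB97M-V/def2-TZVP//B3LYP-D3(BJ)/def2-SVP in the gas phase came out 11.4 kcal/mol too high.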